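`O=S(=O)(c1ccccc1)[CH:2]=[N+:6]=[N-:1].[CH:5]#[CH:8]`

Let us begin with what is drawn on the board. C2 carries one hydrogen and a sulfonyl group with a phenyl ring on sulfur, and it is bonded to N6, which has the positive formal charge. The terminal N1 has the negative one. The alkyne carries only hydrogens on C5 and C8. We write the step out: `O=S(=O)(c1ccccc1)[CH:2]=[N+:6]=[N-:1].[CH:5]#[CH:8]>>O=S(=O)(c1ccccc1)[C@H:2]1[N:6]=[N:1][CH:8]=[CH:5]1`. The step drawn here, read from left to right, is a 1,3-dipolar cycloaddition of a diazo compound to an alkyne. The new bonds are C2-C5 and N1-C8, and they close a ring of five atoms with a saturated C2. In the drawing, C2-N6 drops to a single bond and C5-C8 drops to a double bond.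

The forecaster reasoned that the sulfonyl group would withdraw electron density and dampen the reactivity of the dipole. It thought that the orbital pairing with so plain an alkyne would be poorly matched in either direction. It also expected a real distortion cost for bending the dipole, and it expected the alkyne to pay for bending its hydrogens out of line. The forecaster concluded that these costs would push the barrier up. For the overall change, the forecaster reasoned that two pi bonds would be traded for two new sigma bonds. It expected the lost delocalization of the diazo reactant to temper that gain. The forecaster concluded that the step would run clearly downhill.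

Now we need numbers. Energies are given in electronic energy at ωB97M-V/def2-TZVP//B3LYP-D3(BJ)/def2-SVP in the gas phase and a barrier is counted from the separated molecules, unless something else is named. The calculation gives a barrier of 17.2 kcal/mol in electronic energy above the separated molecules at ωB97M-V/def2-TZVP//B3LYP-D3(BJ)/def2-SVP in the gas phase. On the height of the climb, the blind forecast of 24.0 kcal/mol for the barrier in electronic energy above the separated molecules at ωB97M-V/def2-TZVP//B3LYP-D3(BJ)/def2-SVP in the gas phase came out 6.8 kcal/mol too high.

Next on the board comes a barrier of 18.3 kcal/mol in electronic energy with zero-point energy above the separated molecules at ωB97M-V/def2-TZVP//B3LYP-D3(BJ)/def2-SVP in the gas phase. Beside it we write a barrier of 17.4 kcal/mol in enthalpy above the separated molecules at ωB97M-V/def2-TZVP//B3LYP-D3(BJ)/def2-SVP in the gas phase. The free energy of activation is the gap in free energy between the saddle point and the starting molecules, the quantity that enters a rate constant. Here we write a barrier of 28.7 kcal/mol in free energy (harmonic, 1 atm) above the separated molecules at ωB97M-V/def2-TZVP//B3LYP-D3(BJ)/def2-SVP in the gas phase. For the low modes we take a barrier of 28.9 kcal/mol in free energy (low modes after Grimme, 1 atm) above the separated molecules at ωB97M-V/def2-TZVP//B3LYP-D3(BJ)/def2-SVP in the gas phase. The standard state comes next, with a barrier of 26.8 kcal/mol in free energy (harmonic, 1 M) above the separated molecules at ωB97M-V/def2-TZVP//B3LYP-D3(BJ)/def2-SVP in the gas phase. Its low-mode partner is a barrier of 27.0 kcal/mol in free energy (low modes after Grimme, 1 M) above the separated molecules at ωB97M-V/def2-TZVP//B3LYP-D3(BJ)/def2-SVP in the gas phase.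

Now for where the step leads. We note a reaction energy of -51.1 kcal/mol in electronic energy between the minima at the two ends of the path at B3LYP-D3(BJ)/def2-SVP in the gas phase. We then have a reaction energy of -52.2 kcal/mol in electronic energy between the minima at the two ends of the path at ωB97M-V/def2-TZVP//B3LYP-D3(BJ)/def2-SVP in the gas phase. We also record a reaction energy of -56.2 kcal/mol in electronic energy between the separate, relaxed molecules of the two sides at ωB97M-V/def2-TZVP//B3LYP-D3(BJ)/def2-SVP in the gas phase. The blind forecast of -50.0 kcal/mol for the reaction energy in electronic energy between the separate, relaxed molecules of the two sides at ωB97M-V/def2-TZVP//B3LYP-D3(BJ)/def2-SVP in the gas phase came out 6.2 kcal/mol too high.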